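What sits on the reacting atoms in `C=C[N:9]=[N+:7]=[N-:8].c1cncc(C[C:5]#[CH:3])c1>>C=C[n:9]1[n:7][n:8][c:5](Cc2cccnc2)[cH:3]1`? In the azide `C=C[N:9]=[N+:7]=[N-:8]`, N9 carries a vinyl group and is bonded to N7, which bears the formal positive charge. N8, the terminal nitrogen of the chain, bears the formal negative charge and has N7 as its one neighbour. In the alkyne `[CH:3]#[C:5]Cc1cccnc1`, C3 is the terminal carbon and carries one hydrogen. C5 carries a methylene group, which links it to a pyridine ring at a ring carbon meta to the ring nitrogen.

As drawn, from left to right, this step is a 1,3-dipolar cycloaddition of an azide to an alkyne.

What stands on the product side? The molecule `C=C[n:9]1[cH:3][c:5](Cc2cccnc2)[n:8][n:7]1` is a triazole, a five-membered ring of N9, N7, N8, C5 and C3 with no formal charge on any atom. Its two substituents, the vinyl group and the pyridine-bearing methylene group, stand on N9 and C5, and C3, with its hydrogen, lies between these two atoms.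

Which bonds are new, and which are gone? N9-C3 forms and N8-C5 forms. No drawn connection between two atoms breaks. C3-C5, a triple bond in the alkyne, is a bond of the ring in the product.

The geometries come from B3LYP-D3(BJ)/def2-SVP and stay the same at both levels; the energies are electronic, in the gas phase; reaction energies are differences between the separate, relaxed molecules of the two sides. This step's reaction energy is -69.7 kcal/mol at M06-2X/def2-TZVP and -73.3 kcal/mol at ωB97M-V/def2-TZVP; the shift is -3.6 kcal/mol. Among the 427 steps counted for this class, the shift has its median at -3.5 kcal/mol; -4.5 kcal/mol to -3.1 kcal/mol holds eight of ten; among those counted, this step lies inside that span. As to a further step of the class, take 3.5 kcal/mol off the value at M06-2X/def2-TZVP, and the result estimates that step's reaction energy at ωB97M-V/def2-TZVP, allowing 1.0 kcal/mol, as far as that span reaches from the median; that margin is on the change of level alone. For this step the rule yields -69.7 kcal/mol less 3.5 kcal/mol, that is -73.2 kcal/mol; the value computed at ωB97M-V/def2-TZVP is -73.3 kcal/mol; the difference, 0.1 kcal/mol, is inside the margin.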